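`C[C:7]#[N+:2][CH2-:5].C/[CH:6]=[CH:9]/CC#N`

Student: If I swap the cyanomethyl group on the alkene for a trifluoromethoxy group, what happens in the step that closes the ring?

Tutor: Which carbon of the alkene shows the difference at the transition state, C9 or C6? Start from the reaction of the cyanomethyl member: `C[C:7]#[N+:2][CH2-:5].C/[CH:6]=[CH:9]/CC#N>>C[C:7]1=[N:2][CH2:5][C@@H:6](C)[C@@H:9]1CC#N`. The partner `[CH2-:5][N+:2]#[C:7]C` meets the alkene `C/[CH:6]=[CH:9]/CC#N`, and two bonds form, C7-C9 and C5-C6. The product of this member, `C[C:7]1=[N:2][CH2:5][C@@H:6](C)[C@@H:9]1CC#N`, has a five-membered ring. In the other member the alkene is `C/[CH:6]=[CH:9]/OC(F)(F)F`. The varied group stands on C9, an atom that gains a bond, and the methyl group on C6 stays as it was. The cyanomethyl group is joined to C9 through a carbon, the trifluoromethoxy group through an oxygen.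

That leaves three things to settle. How high is each barrier? How far has each new bond come at the transition state? What charge sits on the two alkene carbons?

For the energies, energies are given in electronic energy at ωB97M-V/def2-TZVP//B3LYP-D3(BJ)/def2-SVP in the gas phase and a barrier is counted from the separated molecules, unless something else is named. In the calculation, from the cyanomethyl member to the trifluoromethoxy member the barrier in electronic energy above the separated molecules at ωB97M-V/def2-TZVP//B3LYP-D3(BJ)/def2-SVP in the gas phase goes up by 2.4 kcal/mol, from 5.9 kcal/mol to 8.3 kcal/mol.

Now the transition states, where by bond order is meant the Wiberg bond order in the IAO basis, by charge the IAO charge, at B3LYP-D3(BJ)/def2-SVP. The bond to ask about at the start is C7-C9, which ends on the carbon with the varied group. How far has it come against C5-C6? At the transition state of the cyanomethyl member, C5-C6 and C7-C9 are about equally far along, and at the transition state of the trifluoromethoxy member, C5-C6 and C7-C9 are about equally far along. Set side by side, the two members are about the same in the share of its change in bond order that C7-C9 has made, the share of its change in bond order that C5-C6 has made, the charge on C7 and the charge on C5, all at the transition state. Along the path, the transition state is early in both members.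

Where does the step end? The ring is closed there, and the reaction energy in electronic energy between the separate, relaxed molecules of the two sides at ωB97M-V/def2-TZVP//B3LYP-D3(BJ)/def2-SVP in the gas phase for the cyanomethyl member, -77.1 kcal/mol, is higher than that for the trifluoromethoxy member, -78.7 kcal/mol.

What remains is the charge on the two alkene carbons. At the carbon with the varied group, the charge on C9 at the transition state of the cyanomethyl member, -0.16 e, is more negative than that at the transition state of the trifluoromethoxy member, 0.01 e. At the carbon with the methyl group, the charge on C6 at the transition state of the trifluoromethoxy member, -0.20 e, is more negative than that at the transition state of the cyanomethyl member, -0.16 e.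

Which of these charges goes along with the barrier in this pair?

In this pair the lower barrier in electronic energy above the separated molecules at ωB97M-V/def2-TZVP//B3LYP-D3(BJ)/def2-SVP in the gas phase goes with the less negative charge on C6 at the transition state.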